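`CCC/[C:1](C)=[S+:2]/[O-:5].CC(C)[C:3]#[CH:7]>>CCC[C@@:1]1(C)[S:2][O:5][CH:7]=[C:3]1C(C)C`

`CCC/[C:1](C)=[S+:2]/[O-:5].c1coc([C:3]#[CH:7])c1>>CCC[C@@:1]1(C)[S:2][O:5][CH:7]=[C:3]1c1ccco1`

Each of the two reactions drawn here, read from left to right, is a 1,3-dipolar cycloaddition of a sulfine (a thiocarbonyl oxide) to an alkyne.

The isopropyl member and the 2-furyl member start from the same sulfine: C1 carries a methyl group and a propyl chain and is double-bonded to S2, and S2 carries O5, with a formal plus charge on sulfur and a formal minus charge on oxygen. The partner in each is a terminal alkyne, with C3 triple-bonded to C7 and a hydrogen on C7. In both, C1-C3 forms and O5-C7 forms. C1-S2 drops to a single bond and C3-C7 drops to a double bond. No bond breaks as drawn. The three sulfine atoms and the two alkyne carbons close into a five-membered ring, in the order C1, S2, O5, C7, C3. The one group that is changed sits on C3, an atom that takes a new bond: in the isopropyl member it is a branched three-carbon group joined through its middle carbon, and in the 2-furyl member it is a furan ring joined through the carbon next to its ring oxygen. Each product is that ring, neutral, with C1 now a stereocentre bearing the methyl and the propyl.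

At 1.0 kcal/mol or less a gap counts as too close to call; the geometries come from B3LYP-D3(BJ)/def2-SVP for both levels; the kind of energy and the medium stay the same throughout: electronic energy, in the gas phase; the zero of both barriers is the separated molecules.

For the isopropyl member the barrier at B3LYP-D3(BJ)/def2-SVP is 15.9 kcal/mol, for the 2-furyl member it is 12.9 kcal/mol; the 2-furyl member's is the lower by 3.0 kcal/mol.

At B3LYP-D3(BJ)/def2-TZVP one finds a barrier of 24.3 kcal/mol for the isopropyl member and of 22.1 kcal/mol for the 2-furyl member: the 2-furyl member has the lower barrier, by 2.2 kcal/mol.

With the change of level the isopropyl member's barrier moves by +8.4 kcal/mol and the 2-furyl member's by +9.2 kcal/mol; the gap, the 2-furyl member's barrier less the isopropyl member's, goes from -3.0 kcal/mol to -2.2 kcal/mol: a move of 0.8 kcal/mol.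

Over 562 counted pairs, made of 457 reactions of this class, the same change of level moves a barrier by 8.1 kcal/mol in the median and a pair's gap by 0.6 kcal/mol, sizes without sign; eight of ten gaps move by 1.0 kcal/mol or less; where the gap is called at B3LYP-D3(BJ)/def2-SVP, in 276 pairs, the order holds at B3LYP-D3(BJ)/def2-TZVP in 217, turns in none and is too close to call in 59; this pair is one of those counted.

If a further pair of this class is in question, the gap at B3LYP-D3(BJ)/def2-SVP stands for the gap at B3LYP-D3(BJ)/def2-TZVP, give or take 1.0 kcal/mol in eight cases of ten; a single barrier is another matter: its median move, 8.1 kcal/mol, is at least twice the gap's, 0.6 kcal/mol; what is counted is what the change of level does to a pair's gap, not the error of either level.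

Here the gap moves by 0.8 kcal/mol, which is within the allowance of 1.0 kcal/mol; the 2-furyl member has the lower barrier at B3LYP-D3(BJ)/def2-SVP and at B3LYP-D3(BJ)/def2-TZVP alike: the order holds.

How often such an estimate holds was counted on some computed cases of the class; for further cases it may hold less often.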